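Start with the groups in `c1ccc([C:8]#[N+:2][S-:9])cc1.c1cc([CH:1]=[CH2:5])cs1>>c1ccc([C:8]2=[N:2][S:9][CH2:5][C@H:1]2c2ccsc2)cc1`: a phenyl ring sits on C8, next to N2, and S9 hangs on N2 at the end of the chain. S9 carries the formal negative charge and N2 the formal positive one. On the other partner, a thiophene ring sits on C1, and C5 is the plain methylene end of the alkene. So the ring-bearing carbons meet: C8-C1 forms, S9-C5 forms, C8-N2 drops from a triple to a double bond, and C1-C5 drops to a single bond. The product as drawn has a five-membered ring holding nitrogen and sulfur. As drawn, from left to right, this step is a 1,3-dipolar cycloaddition of a nitrile sulfide to an alkene.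

The saddle point and the minima on both sides were optimised at B3LYP-D3(BJ)/def2-SVP, and each other level here is a single point on those structures. How high is the barrier on them, and what does a different level do to that number? Unless something else is named, barriers are counted from the separated molecules and given in electronic energy, in the gas phase, at B3LYP-D3(BJ)/def2-SVP.

Take the levels one at a time, beginning with a change of basis set alone. With B3LYP-D3(BJ)/def2-SVP as the reference, B3LYP-D3(BJ)/6-31G(d)//B3LYP-D3(BJ)/def2-SVP moves the barrier, counted from the separated molecules, by no more than 0.2 kcal/mol, in electronic energy in the gas phase: the two values count as about the same. Next comes a change of functional on the same basis set. With B3LYP-D3(BJ)/def2-SVP as the reference, ωB97X-D/def2-SVP//B3LYP-D3(BJ)/def2-SVP gives a barrier, counted from the separated molecules, that is 3.2 kcal/mol higher, in electronic energy in the gas phase. The last level changes both. With B3LYP-D3(BJ)/def2-SVP as the reference, ωB97X-D/6-311+G(d,p)//B3LYP-D3(BJ)/def2-SVP gives a barrier, counted from the separated molecules, that is 4.6 kcal/mol higher, in electronic energy in the gas phase.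

Now the barriers themselves, in that order. The level of the optimisation gives a 3.2 kcal/mol barrier in electronic energy above the separated molecules at B3LYP-D3(BJ)/def2-SVP in the gas phase. The first single point stands at a 3.4 kcal/mol barrier in electronic energy above the separated molecules at B3LYP-D3(BJ)/6-31G(d)//B3LYP-D3(BJ)/def2-SVP in the gas phase. The second has a 6.4 kcal/mol barrier in electronic energy above the separated molecules at ωB97X-D/def2-SVP//B3LYP-D3(BJ)/def2-SVP in the gas phase. The third comes out with a 7.8 kcal/mol barrier in electronic energy above the separated molecules at ωB97X-D/6-311+G(d,p)//B3LYP-D3(BJ)/def2-SVP in the gas phase.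

How much energy separates the two sides of the drawing? The level of the optimisation gives a -41.6 kcal/mol reaction energy in electronic energy between the separate, relaxed molecules of the two sides at B3LYP-D3(BJ)/def2-SVP in the gas phase. The first single point stands at a -42.6 kcal/mol reaction energy in electronic energy between the separate, relaxed molecules of the two sides at B3LYP-D3(BJ)/6-31G(d)//B3LYP-D3(BJ)/def2-SVP in the gas phase. The second has a -49.4 kcal/mol reaction energy in electronic energy between the separate, relaxed molecules of the two sides at ωB97X-D/def2-SVP//B3LYP-D3(BJ)/def2-SVP in the gas phase. The third comes out with a -47.5 kcal/mol reaction energy in electronic energy between the separate, relaxed molecules of the two sides at ωB97X-D/6-311+G(d,p)//B3LYP-D3(BJ)/def2-SVP in the gas phase.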